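`CC(C)[C:4]#[N+:3][O-:7].Br[C:5]#[CH:6]`

Student: What happens along the way when these two molecules join into a ring?

Tutor: Start with the bonds. C4-C5 and O7-C6 have to be made, and nothing has to be broken outright. Here is the reaction as drawn: `CC(C)[C:4]#[N+:3][O-:7].Br[C:5]#[CH:6]>>CC(C)[c:4]1[n:3][o:7][cH:6][c:5]1Br`.

Read the left side atom by atom. C4 carries the isopropyl group and is triply bonded to N3. N3 carries the positive charge and is joined to O7, which carries the negative charge. In the second molecule, C5 carries the bromine and is triply bonded to C6, which carries the hydrogen. On the right, C4 is joined to C5, and O7 is joined to C6. N3 stays joined to O7 and to C4. The drawn product holds a ring of five atoms. The bromine stays on C5 and the isopropyl group on C4, so the two groups sit on neighbouring ring carbons.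

The step drawn here, read from left to right, is a 1,3-dipolar cycloaddition of a nitrile oxide to an alkyne.

Several things are open: how the atoms that have to bond stand on the path, where the transition state lies, and how high it is. Now to the path: here the level is B3LYP-D3(BJ)/def2-SVP in the gas phase, energies are told in electronic energy and a barrier is measured from the complex of the two partners, save where something else is named. Also, bond orders are Wiberg bond orders in the IAO basis.

How far apart do C4 and C5 stand, and O7 and C6? At 1% of the stretch of the path in which the bonds change, the electronic energy at B3LYP-D3(BJ)/def2-SVP in the gas phase is 11.2 kcal/mol above the complex of the two partners, with C4-C5 at 2.57 Å (bond order 0.07), O7-C6 at 2.49 Å (0.07).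

Where does the transition state lie on this path? The transition state is reached at 24% of the stretch of the path in which the bonds change.

And how does it rate when judged by the bonds themselves? Judged by how far the bond changes have come at the transition state, 19% on average (under 40% early, over 60% late), the transition state is early; the per cent of the stretch says where it lies on the way, which is another measure.

How high is the transition state? The calculation gives a barrier of 16.1 kcal/mol at B3LYP-D3(BJ)/def2-SVP in the gas phase, in electronic energy, above the complex of the two partners. Beside it stands a barrier of 19.1 kcal/mol at ωB97M-V/def2-TZVP//B3LYP-D3(BJ)/def2-SVP in the gas phase, in electronic energy, above the complex of the two partners. The path has a single stage.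

And what do C4-C5 and O7-C6 look like toward the other end of the stretch? At 98% of the stretch of the path in which the bonds change, the electronic energy at B3LYP-D3(BJ)/def2-SVP in the gas phase is 66.9 kcal/mol below the complex of the two partners, with C4-C5 at 1.49 Å (bond order 1.15), O7-C6 at 1.47 Å (1.06). At 98% of that stretch the path is not yet at its end: the energy there lies 11.6 kcal/mol above the minimum at the product end of the path. The step as a whole has a reaction energy of -78.5 kcal/mol at B3LYP-D3(BJ)/def2-SVP in the gas phase, in electronic energy, between the minima at the two ends of the path.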